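In `CS[C:5](=[S:6])[O:7][c:4]1cccc(OC(C)C)c1>>CS[C:5]([S:6][c:4]1cccc(OC(C)C)c1)=[O:7]` the bond C4-S6 has to form and the bond C4-O7 has to break. The step drawn here, read from left to right, is a 1,3 shift of an aryl group from oxygen to sulfur in O-aryl thiono compounds. C4 is the ring carbon that holds O7 on the left side and S6 on the right side. An isopropoxy group stands meta to C4, and it is untouched in the drawing. C5 keeps its methylthio group and stays joined to both O7 and S6. So, as drawn, O7-C5 rises to a double bond and C5-S6 drops to a single bond.

What does the crossing point look like, and how long are the two bonds to C4 there? The calculation locates a saddle point with a single imaginary frequency of 557i cm-1. Its geometry has lengths of 2.33 Å for C4-S6 and 1.88 Å for C4-O7 at the transition state. For comparison, the two ends of the path offer a C4-O7 distance of 1.40 Å at the reactant end of the path and a C4-S6 distance of 1.79 Å at the product end of the path.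

How far has each of these bonds come? The bond orders are of Wiberg's kind, in the IAO basis and the charges are IAO charges, at B3LYP-D3(BJ)/def2-SVP. The saddle point has C4-S6 with a bond order of 0.51 at the transition state and C4-O7 with a bond order of 0.41. C4-S6 has covered 50% of the way to its product bond order, and C4-O7 has covered 56% of the way to its product bond order. The pair of bonds around C5 stands at O7-C5 with a bond order of 1.44 and C5-S6 with a bond order of 1.32.

Where between reactant and product does this structure lie? The two forming and breaking bonds have made 53% of their change in bond order on average, and this is a central transition state. Is there any intermediate stop on the way? Along the path the bonds change in one stage.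

Which of the two heteroatoms takes up electrons as the aryl group crosses over? The oxygen starts with a charge of -0.29 e on O7 at the reactant end of the path and arrives with a charge of -0.37 e on O7 at the transition state. The sulfur starts with a charge of -0.16 e on S6 at the reactant end of the path and arrives with a charge of -0.06 e on S6 at the transition state. The carbon in transit, for its part, has a charge of 0.20 e on C4 at the reactant end of the path and a charge of 0.18 e on C4 at the transition state.

How high is the climb to this saddle point? The setting, unless another is named: electronic energy, ωB97M-V/def2-TZVP//B3LYP-D3(BJ)/def2-SVP, the gas phase, with a barrier measured from the reactant at its lowest located minimum. The calculation gives a barrier of 42.5 kcal/mol at ωB97M-V/def2-TZVP//B3LYP-D3(BJ)/def2-SVP in the gas phase, in electronic energy, above the reactant at its lowest located minimum.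

Where does the step end? Beyond the saddle point stands the thiol ester side of the drawing, `CSC(=O)Sc1cccc(OC(C)C)c1`, and the computed step closes with a -14.6 kcal/mol reaction energy at ωB97M-V/def2-TZVP//B3LYP-D3(BJ)/def2-SVP in the gas phase, in electronic energy, between the reactant and the product, each at its lowest located minimum.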